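In `O=C(C(F)(F)F)[C:8]#[N+:6][S-:7].C/[N:5]=[CH:4]/CC(F)(F)F>>C[N:5]1[C:8](C(=O)C(F)(F)F)=[N:6][S:7][C@H:4]1CC(F)(F)F`, the carbon C8 of the nitrile sulfide carries a carbonyl group, which in turn bears a trifluoromethyl group, while the imine carbon C4 carries one hydrogen and a methylene group, which also bears a trifluoromethyl group. The imine nitrogen N5 carries a methyl group. In the nitrile sulfide, C8 is triply bonded to N6, which has a formal positive charge, and N6 is bonded to the terminal sulfur S7, which has a formal negative charge. The step drawn here, read from left to right, is a 1,3-dipolar cycloaddition of a nitrile sulfide to an imine.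

The product, `C[N:5]1[C:8](C(=O)C(F)(F)F)=[N:6][S:7][C@H:4]1CC(F)(F)F`, is one molecule with a five-membered ring containing one sulfur, two nitrogen and two carbon atoms. Two bonds are new on this side. C8-N5 links the carbon of the nitrile sulfide to the imine nitrogen, and S7-C4 links the sulfur to the imine carbon. No drawn bond breaks. N5-C4, a double bond in the imine, drops to a single bond. C8-N6, a triple bond in the nitrile sulfide, is a double bond in the product. The formal charges on N6 and S7 are absent from the product. N5 is bonded there to three carbon atoms: C8, C4 and the methyl carbon. C4 is a stereocentre in the product, with S7, N5, hydrogen and the methylene group as its four substituents.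

The energies are electronic, in the gas phase; the two levels differ in how the energy is computed, not in the structures: the geometries are those of B3LYP-D3(BJ)/def2-SVP; reaction energies are differences between the separate, relaxed molecules of the two sides. The reaction energy of this step is -45.3 kcal/mol at B3LYP-D3(BJ)/def2-SVP, -39.9 kcal/mol at B3LYP-D3(BJ)/def2-TZVP: a shift of +5.4 kcal/mol. In this class, with 69 steps counted, the median shift is +5.1 kcal/mol, with eight of ten between +3.6 kcal/mol and +6.6 kcal/mol; this step, one of those counted, lies inside that span. Given a further step of the class, its reaction energy at B3LYP-D3(BJ)/def2-SVP plus 5.1 kcal/mol stands for the one at B3LYP-D3(BJ)/def2-TZVP, give or take 1.5 kcal/mol, that span's farthest reach from its median; it is the shift's spread that the margin measures: how near either level comes to the true value is another matter. Applied to this step, the rule turns -45.3 kcal/mol into -40.2 kcal/mol (plus 5.1 kcal/mol), against -39.9 kcal/mol at B3LYP-D3(BJ)/def2-TZVP, 0.3 kcal/mol away, inside the margin. With the geometries unchanged, a better level, ωB97M-V/def2-TZVP, gives this step a reaction energy of -51.9 kcal/mol.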